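The bonds to be made and broken can be named straight from the labels in the reaction as drawn: `CC(C)(C)Oc1cccc[c:8]1-[c:1]1[n:6][o:9][c:7](=O)[o:2]1>>CC(C)(C)Oc1cccc[c:8]1[N:6]=[C:1]=[O:2].O=[C:7]=[O:9]`. As drawn, from left to right, this step is a loss of carbon dioxide from a dioxazolone to an isocyanate (the Lossen type). One bond forms, C8-N6, and three break: C8-C1, N6-O9 and C7-O2.

The starting material is one molecule with two rings, joined by the single bond C8-C1. One ring is a six-membered benzene ring, and C8 is the ring carbon that holds the other ring. The neighbouring benzene carbon carries a tert-butoxy group, an oxygen bearing a tertiary carbon with three methyl groups, and this group stands ortho to the heterocycle. The other ring is five-membered, and its atoms run C1, N6, O9, C7, O2 and back to C1. C1 is the ring carbon attached to the benzene ring, with N6 and O2 as its ring neighbours. N6 carries no substituent and is bonded to O9, so the ring contains a nitrogen-oxygen link. C7 stands between the two ring oxygens, O9 and O2, and carries a third oxygen outside the ring as a carbonyl group.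

Now the changes. C8 stays in the benzene ring, and C8-N6 is its new bond. C8-C1 breaks, which takes the carbon substituent off the benzene ring. N6-O9 breaks and C7-O2 breaks, so the five-membered ring is cut in two places and is lost. C1-O2 rises to a double bond, and O9-C7 rises to a double bond. The larger product has an isocyanate group on C8, running N6, C1, O2 with double bonds along the chain. The smaller product is carbon dioxide, with C7 between O9 and the former carbonyl oxygen.

In this class one molecule passes through the saddle point; level, geometries and harmonic frequencies: B3LYP-D3(BJ)/def2-SVP; an ideal gas, 298.15 K, 1 atm; barriers count from the reactant at its lowest located minimum. From electronic to Gibbs free energy a barrier adds three changes: zero-point energy, thermal enthalpy, and entropy times minus the temperature. 38.0 kcal/mol in electronic energy, 33.9 kcal/mol in free energy: a correction of -4.1 kcal/mol. By itself the entropy term is -1.7 kcal/mol: on one molecule's way to the saddle point, translation and nearly all rotation stay as they were. In the 233 reactions counted for this class the median correction is -4.2 kcal/mol, four in five from -4.8 kcal/mol to -3.7 kcal/mol; here it lies inside that range. Taking 4.2 kcal/mol off the electronic barrier of each of these reactions gave the one in free energy to within 0.6 kcal/mol in at least four cases in five: the margin to keep. Here: 38.0 kcal/mol less 4.2 kcal/mol leaves 33.8 kcal/mol, against 33.9 kcal/mol computed: 0.1 kcal/mol apart, inside the margin.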